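In `COC(=O)c1ccc(/[N:8]=[C:2](\C)[N:3]=[N+:1]=[N-:5])cc1>>COC(=O)c1ccc(-[n:8]2[c:2](C)[n:3][n:1][n:5]2)cc1`, C2 bears a methyl group and N8 an aryl ring with an ester group para to it. C2 also carries the azide chain through N3, with N5 at its far end. As drawn, from left to right, this step is an azide-tetrazole ring closure. N8-N5 is the one new bond, and none breaks. The product ring has five members, four nitrogens and one carbon.

The forecaster reasoned that the chain would have to rotate about C2-N3 and bring N8 close to N5. It expected the main cost to be lost conjugation in the chain, along with bending of the azide and pyramidalization at N8. It thought the methyl group too small to hinder this. The forecaster reasoned that the ester group would draw electron density from N8 and nudge the barrier up. It assumed that the rotation belongs in the count from the lowest reactant minimum. The forecaster expected the step to release energy. It reasoned that a new sigma bond and the tetrazole ring should pay for this, and that the azide's own stabilisation should temper it.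

For the energies that come, the level is ωB97M-V/def2-TZVP//B3LYP-D3(BJ)/def2-SVP in the gas phase and the energies are given in electronic energy, unless something else is named; a barrier is counted from the reactant at its lowest located minimum. The calculation arrives at a barrier in electronic energy above the reactant at its lowest located minimum at ωB97M-V/def2-TZVP//B3LYP-D3(BJ)/def2-SVP in the gas phase that comes to 15.3 kcal/mol. The blind forecast of 22.0 kcal/mol for the barrier in electronic energy above the reactant at its lowest located minimum at ωB97M-V/def2-TZVP//B3LYP-D3(BJ)/def2-SVP in the gas phase lies 6.7 kcal/mol over the calculated value.

How does this height look in other kinds of energy? Zero-point motion enters next, with a barrier in electronic energy with zero-point energy above the reactant at its lowest located minimum at ωB97M-V/def2-TZVP//B3LYP-D3(BJ)/def2-SVP in the gas phase that comes to 14.8 kcal/mol. For enthalpy the calculation has a barrier in enthalpy above the reactant at its lowest located minimum at ωB97M-V/def2-TZVP//B3LYP-D3(BJ)/def2-SVP in the gas phase that comes to 14.3 kcal/mol. Free energy comes next, as a barrier in free energy (harmonic, 1 atm) above the reactant at its lowest located minimum at ωB97M-V/def2-TZVP//B3LYP-D3(BJ)/def2-SVP in the gas phase that comes to 15.6 kcal/mol.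

The treatment of low modes after Grimme places each vibration's entropy between that of a harmonic oscillator and that of a free rotor, closer to the rotor the softer the vibration, and leaves zero-point energy and enthalpy harmonic. That treatment yields a barrier in free energy (low modes after Grimme, 1 atm) above the reactant at its lowest located minimum at ωB97M-V/def2-TZVP//B3LYP-D3(BJ)/def2-SVP in the gas phase that comes to 15.4 kcal/mol.

The standard state is the remaining setting. With it changed, the harmonic route gives a barrier in free energy (harmonic, 1 M) above the reactant at its lowest located minimum at ωB97M-V/def2-TZVP//B3LYP-D3(BJ)/def2-SVP in the gas phase that comes to 15.6 kcal/mol. The route after Grimme then gives a barrier in free energy (low modes after Grimme, 1 M) above the reactant at its lowest located minimum at ωB97M-V/def2-TZVP//B3LYP-D3(BJ)/def2-SVP in the gas phase that comes to 15.4 kcal/mol.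

The count can also begin elsewhere, at the end of the path itself. From there the calculation reports a barrier in electronic energy above the minimum at the reactant end of the path at ωB97M-V/def2-TZVP//B3LYP-D3(BJ)/def2-SVP in the gas phase that comes to 15.3 kcal/mol.

The step leads to the closed ring. Its two path ends show a reaction energy in electronic energy between the minima at the two ends of the path at ωB97M-V/def2-TZVP//B3LYP-D3(BJ)/def2-SVP in the gas phase that comes to -16.8 kcal/mol. The separate molecules show a reaction energy in electronic energy between the separate, relaxed molecules of the two sides at ωB97M-V/def2-TZVP//B3LYP-D3(BJ)/def2-SVP in the gas phase that comes to -16.8 kcal/mol. The geometry level itself has a reaction energy in electronic energy between the minima at the two ends of the path at B3LYP-D3(BJ)/def2-SVP in the gas phase that comes to -10.7 kcal/mol. The blind forecast of -15.0 kcal/mol for the reaction energy in electronic energy between the separate, relaxed molecules of the two sides at ωB97M-V/def2-TZVP//B3LYP-D3(BJ)/def2-SVP in the gas phase lies 1.8 kcal/mol over the calculated value and counts as a hit.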